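In `C[C@@H:9](c1c(F)c(F)c(F)c(F)c1F)[OH:4].C[N:5]=[CH2:3]>>C[C:9](c1c(F)c(F)c(F)c(F)c1F)=[O:4].C[NH:5][CH3:3]`, H9-C3 forms, H4-N5 forms, H9-C9 breaks and O4-H4 breaks. As drawn, from left to right, this step is an uncatalysed transfer of two hydrogens from an alcohol to an imine. I read the left side atom by atom. C9 carries a methyl group, the pentafluorophenyl ring, O4 and H9. O4 carries H4. N5 carries a methyl group and is doubly bonded to C3. Now the right side. C9 has lost H9, and O4 has lost H4. C9-O4 rises to a double bond. C3-N5 drops to a single bond. H9 ends on C3. H4 ends on N5. So both hydrogens leave the alcohol, and each end of the imine double bond takes one.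

I fix my structures now. The saddle point and the minima on both sides are optimised at B3LYP-D3(BJ)/def2-SVP. Every other level I use is a single point on those structures. Two questions stand open. How high is this saddle point above the two separated molecules? And how far does that number differ from level to level?

Energies are given in electronic energy at B3LYP-D3(BJ)/def2-SVP in the gas phase and a barrier is counted from the separated molecules, unless something else is named. I start where the structures were made. The calculation has a 17.7 kcal/mol barrier in electronic energy above the separated molecules at B3LYP-D3(BJ)/def2-SVP in the gas phase. I swap the basis set alone. That single point comes to a 20.1 kcal/mol barrier in electronic energy above the separated molecules at B3LYP-D3(BJ)/6-31G(d)//B3LYP-D3(BJ)/def2-SVP in the gas phase. I take the next name on my list and write down a 20.6 kcal/mol barrier in electronic energy above the separated molecules at PBE0-D3(BJ)/def2-TZVP//B3LYP-D3(BJ)/def2-SVP in the gas phase. Another name, another single point: here I find a 28.4 kcal/mol barrier in electronic energy above the separated molecules at M06-2X/6-311+G(d,p)//B3LYP-D3(BJ)/def2-SVP in the gas phase. The final entry is a 26.0 kcal/mol barrier in electronic energy above the separated molecules at ωB97X-D/6-311+G(d,p)//B3LYP-D3(BJ)/def2-SVP in the gas phase.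

Now the two ends of the step, in the same order of levels. I begin with a -9.2 kcal/mol reaction energy in electronic energy between the separate, relaxed molecules of the two sides at B3LYP-D3(BJ)/def2-SVP in the gas phase. The swapped basis set gives a -10.3 kcal/mol reaction energy in electronic energy between the separate, relaxed molecules of the two sides at B3LYP-D3(BJ)/6-31G(d)//B3LYP-D3(BJ)/def2-SVP in the gas phase. The next entry is a -8.3 kcal/mol reaction energy in electronic energy between the separate, relaxed molecules of the two sides at PBE0-D3(BJ)/def2-TZVP//B3LYP-D3(BJ)/def2-SVP in the gas phase. Then I note a -5.6 kcal/mol reaction energy in electronic energy between the separate, relaxed molecules of the two sides at M06-2X/6-311+G(d,p)//B3LYP-D3(BJ)/def2-SVP in the gas phase. My list closes with a -7.4 kcal/mol reaction energy in electronic energy between the separate, relaxed molecules of the two sides at ωB97X-D/6-311+G(d,p)//B3LYP-D3(BJ)/def2-SVP in the gas phase.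

Back to the saddle point. How far does each barrier stand from the number I started with? I keep the order and take the swapped basis set to begin.

Set against B3LYP-D3(BJ)/def2-SVP, B3LYP-D3(BJ)/6-31G(d)//B3LYP-D3(BJ)/def2-SVP raises the barrier, counted from the separated molecules, by 2.4 kcal/mol; both barriers are in electronic energy in the gas phase. Next on my list comes the second name. Set against B3LYP-D3(BJ)/def2-SVP, PBE0-D3(BJ)/def2-TZVP//B3LYP-D3(BJ)/def2-SVP raises the barrier, counted from the separated molecules, by 2.9 kcal/mol; both barriers are in electronic energy in the gas phase. I take the third name. Set against B3LYP-D3(BJ)/def2-SVP, M06-2X/6-311+G(d,p)//B3LYP-D3(BJ)/def2-SVP raises the barrier, counted from the separated molecules, by 10.7 kcal/mol; both barriers are in electronic energy in the gas phase. One entry remains. Set against B3LYP-D3(BJ)/def2-SVP, ωB97X-D/6-311+G(d,p)//B3LYP-D3(BJ)/def2-SVP raises the barrier, counted from the separated molecules, by 8.3 kcal/mol; both barriers are in electronic energy in the gas phase.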